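`COc1ccc([CH:9]=[N+:1]=[N-:5])cc1.C[C:7]#[C:2]Br`

On C9, the carbon end of the diazo unit, sit a hydrogen and a phenyl ring that carries a methoxy group para to C9; on the alkyne, C7 bears a methyl group and C2 a bromine atom. The step as drawn is `COc1ccc([CH:9]=[N+:1]=[N-:5])cc1.C[C:7]#[C:2]Br>>COc1ccc([C@H:9]2[N:1]=[N:5][C:7](C)=[C:2]2Br)cc1`. N1 stands between C9 and N5 and bears the formal positive charge, and N5, at the end of the chain, bears the formal negative charge. The alkyne carries different groups on its two carbons, so its two ends are distinct, and the diazo unit can meet it in two orientations. The drawn product has one of them: C9 is joined to C2, the carbon with the bromine atom, and N5 is joined to C7, the carbon with the methyl group. Two bonds form, C9-C2 and N5-C7, and a ring closes through C9, N1, N5, C7 and C2. C9-N1 drops to a single bond, and C2-C7 drops from a triple to a double bond. N1-N5 is drawn as a double bond on both sides of the arrow. The product is drawn neutral, with the formal charges of the diazo unit gone. C9 ends as a stereocentre with four different substituents: the hydrogen, the aryl ring, N1 and C2. C2 keeps its bromine atom and C7 its methyl group, and these two carbons now share the ring's carbon-carbon double bond. At the saddle point the reacting atoms form a ring of five atoms, three from the diazo unit and two from the alkyne. What the step leaves to be asked is how high its barrier stands.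

Each number in a solvent rests on single points at the gas-phase geometries, in electronic energy at B3LYP-D3(BJ)/def2-SVP, and is set against the gas phase; the barrier is counted from the complex of the two partners; up to 0.5 kcal/mol counts as about the same. The calculation gives this step a barrier of 17.5 kcal/mol in the gas phase. With the conductor-like model, acetonitrile raises the barrier by 0.3 kcal/mol; toluene raises it by 0.2 kcal/mol: both count as about the same as in the gas phase. With SMD, acetonitrile lowers the barrier by 0.4 kcal/mol; toluene lowers it by 0.4 kcal/mol: both count as about the same as in the gas phase. The two continuum models part most for acetonitrile: SMD gives a barrier 0.7 kcal/mol lower than the conductor-like model. The charges are IAO charges. As drawn, the labelled atoms are C9, N1 and N5 of the diazo unit and C7 and C2 of the alkyne, where C9-C2 and N5-C7 form, C9-N1 drops to a single bond and C2-C7 drops from a triple to a double bond. Signs aside, the labelled atoms bear 0.19 e less charge at the transition state than at the reactant end of the path. Take the 7,221 steps computed alike whose labelled atoms bear over 0.10 e less charge, signs aside, at the transition state: in every 100 of them acetonitrile in the conductor-like model lowers the barrier in 31, leaves it about the same in 37 and raises it in 32; this step is among the 37 with about the same barrier; in SMD acetonitrile leaves this step's barrier about the same.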